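`CCC[C:2]#[N+:4][CH-:1][C:3]1=[C:5]([CH3:7])CCC1>>CCC/[CH:2]=[N:4]/[CH:1]=[C:3]1/CCC[C:5]1=[CH2:7]`

`COC[C:2]#[N+:4][CH-:1][C:3]1=[C:5]([CH3:7])CCC1>>COC/[CH:2]=[N:4]/[CH:1]=[C:3]1/CCC[C:5]1=[CH2:7]`

Each of the two reactions drawn here, read from left to right, is a [1,6] shift of hydrogen from a methyl group, cis to the dipole on the far carbon of the vinyl group, to the nitrile carbon of a C-vinyl nitrile ylide, giving a 2-azatriene.

Same in the propyl member and the methoxymethyl member: a five-membered carbon ring with one double bond in it. That double bond is C5-C3. C5 bears a methyl group, carbon C7, and H7 is the hydrogen on it that moves. C3 bears the open chain: C1, drawn with the formal negative charge, then N4, drawn with the formal positive charge, then C2, the nitrile carbon, triply bonded to N4.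

In both reactions H7-C2 forms and H7-C7 breaks. In the same step C7-C5 rises to a double bond, C3-C1 rises to a double bond and C5-C3 drops to a single bond.

The one group that is changed sits directly on C2, the atom that takes up H7: a propyl group in the propyl member, a methoxymethyl group in the methoxymethyl member. Each is joined to C2 through a methylene carbon. The next position along is a methylene in the propyl group and an oxygen in the methoxymethyl group, and each ends in a methyl.

Each product keeps the ring, now with two exocyclic double bonds on neighbouring ring carbons: C5 to C7 and C3 to C1. From C1 the chain runs through N4 to C2, which bears the former H7 and the propyl or methoxymethyl group and is drawn double-bonded to N4. Both products are drawn neutral.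

Every barrier below is an electronic energy at B3LYP-D3(BJ)/def2-SVP; at 1.0 kcal/mol or less a gap counts as too close to call; the geometries come from the gas phase for both media; the two barriers have the same kind of zero: the reactant at its lowest located minimum.

In the gas phase, the propyl member has a barrier of 14.1 kcal/mol and the methoxymethyl member one of 15.3 kcal/mol, a gap of 1.2 kcal/mol with the propyl member as the lower.

The barriers in a conductor-like polarizable continuum model of toluene are 14.7 kcal/mol for the propyl member and 15.9 kcal/mol for the methoxymethyl member, a gap of 1.2 kcal/mol with the propyl member as the lower.

From the gas phase to the conductor-like model of toluene the propyl member's barrier moves by +0.6 kcal/mol and the methoxymethyl member's by +0.6 kcal/mol; the gap, the methoxymethyl member's barrier less the propyl member's, stays at +1.2 kcal/mol: unchanged to the tenth.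

Across 123 counted pairs of 113 reactions in this class, barriers move by 0.6 kcal/mol in the median, gaps by 0.1 kcal/mol, each taken without its sign; in eight of ten pairs the gap moves by 0.3 kcal/mol at most; of the 40 pairs with a called gap in the gas phase the order is the same in the conductor-like model of toluene for 35, the other way round for none and too close to call for 5; the class's count takes in this pair too.

With a further pair of the class in view, the gap in the conductor-like model of toluene is usually found within 0.3 kcal/mol of the gap in the gas phase; a single barrier is another matter: its median move, 0.6 kcal/mol, is at least twice the gap's, 0.1 kcal/mol; these numbers are on the change of medium alone, not on how true the continuum model is.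

This pair's gap moves by 0.0 kcal/mol, within the allowance of 0.3 kcal/mol; the pair's order holds: the propyl member has the lower barrier in the gas phase and in the conductor-like model of toluene.

How often such an estimate holds was counted on some computed cases of the class; for further cases it may hold less often.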